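Which bonds are made and broken between the labelled atoms in `C[C@@:8]1(c2cccc([N+](=O)[O-])c2)[CH:2]=[CH:3][CH2:7]1>>C/[C:8](c1cccc([N+](=O)[O-])c1)=[CH:2]/[CH:3]=[CH2:7]`, and how far apart do the two computed values of its barrier lie, set beside the other steps of its class?

The step drawn here, read from left to right, is an electrocyclic ring opening of a cyclobutene.

The bond C8-C7 breaks. C8-C2 rises to a double bond, C3-C7 rises to a double bond, and C2-C3 drops to a single bond. These four bonds are the four sides of the cyclobutene ring in the reactant.

The reactant is a four-membered ring in which C8, C2, C3 and C7 are linked in that order, with a bond from C7 back to C8. C2 and C3 are the two alkene carbons, and each bears one hydrogen. C7 is the ring methylene and bears two hydrogens. C8 is the quaternary ring carbon: it bears a methyl group and a nitrophenyl group, and with C2 and C7 as its ring neighbours it has four different substituents and is the stereocentre of the molecule. On the benzene ring, the nitro group stands meta to the carbon joined to C8. That group is drawn with a positive nitrogen and one negative oxygen, and the molecule as a whole is neutral.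

The product is an open chain of C8, C2, C3 and C7, a conjugated diene with its new double bonds at C8-C2 and C3-C7. C8 is now an alkene carbon bearing the methyl and nitrophenyl groups, and C7 is a terminal methylene. Reactant and product are isomers.

Gas phase, electronic energies, barriers from the reactant at its lowest located minimum; the geometries come from B3LYP-D3(BJ)/def2-SVP.

This step's barrier reads 33.3 kcal/mol at B3LYP/def2-SVP and 32.7 kcal/mol at B3LYP-D3(BJ)/def2-SVP, a move by -0.6 kcal/mol.

In its class, 208 steps computed alike, the same change comes to -0.7 kcal/mol in the median and to between -1.0 kcal/mol and +0.1 kcal/mol in eight of ten: this step lies inside that span.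

The barrier at B3LYP/def2-SVP with the class's median added came within 0.8 kcal/mol of the barrier at B3LYP-D3(BJ)/def2-SVP in eight of ten or more of these steps: allow for as much on a next step of the class.

For this step the sum is 32.6 kcal/mol and the barrier at B3LYP-D3(BJ)/def2-SVP 32.7 kcal/mol: 0.1 kcal/mol apart, within the allowance.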